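In `CC(C)/[N:4]=[CH:8]/[N-:6][N+:5]#[C:9]C>>CC(C)[n:4]1[c:9](C)[n:5][n:6][cH:8]1`, an isopropyl group sits on N4 and a methyl group sits on C9, and these are the two atoms that have to meet. C8, the carbon between N4 and N6, carries a hydrogen. On the left, N4 is double-bonded to C8 and C9 is triple-bonded to N5, while N5 and N6 bear the formal positive and negative charges. On the right, those formal charges are gone and a five-membered ring stands, made of N4, C9, N5, N6 and C8.

As drawn, from left to right, this step is a ring closure of an N-imidoyl nitrile imine to a 4H-1,2,4-triazole.

One bond forms as drawn, C9-N4, and no bond breaks. The rest of the change lies in how the bonding is shared out among the five ring atoms. Several things stay open. How close have C9 and N4 come at the saddle point, and how much of the new bond exists there? Have the neighbouring bonds begun to shift? Does charge pass between the two atoms that meet?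

Start with the distance between the two atoms. The saddle point, which has a single imaginary frequency of 219i cm-1, shows C9-N4 at 2.45 Å at the transition state. The closed ring has C9-N4 at 1.38 Å at the product end of the path.

How much of the new bond is present at that distance? Bond orders are Wiberg bond orders in the IAO basis and charges are IAO charges. The optimised saddle point has a C9-N4 bond order of 0.20 at the transition state, and C9-N4 stands at 12% of its change in bond order. This is an early transition state.

What about the other bonds among the ring atoms? The same structure has a C9-N5 bond order of 2.27 at the transition state, an N6-C8 bond order of 1.22 and a C8-N4 bond order of 1.72.

Does N4 pass charge to C9 on the way there? On the nitrogen, the calculation has a charge of -0.37 e on N4 at the reactant end of the path and a charge of -0.36 e on N4 at the transition state. The carbon shows a charge of 0.08 e on C9 at the reactant end of the path and a charge of 0.15 e on C9 at the transition state.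

How high is the climb to this saddle point? For the energies, energies are given in free energy (harmonic, 1 atm) at B3LYP-D3(BJ)/def2-SVP in the gas phase and a barrier is counted from the minimum at the reactant end of the path, unless something else is named. In the calculation, level after level on the same structures (the saddle point and the minima on both sides, from B3LYP-D3(BJ)/def2-SVP), the barrier in free energy (harmonic, 1 atm) above the minimum at the reactant end of the path in the gas phase reads 6.8 kcal/mol at B3LYP-D3(BJ)/def2-SVP, 5.6 kcal/mol at B3LYP-D3(BJ)/6-31G(d), 7.1 kcal/mol at M06-2X/6-311+G(d,p) and 6.8 kcal/mol at PBE0-D3(BJ)/def2-SVP.

Does a surrounding medium change that height? The barrier, counted from the minimum at the reactant end of the path, moves by 0.6 kcal/mol on the way from the gas phase into the SMD (solvation model based on density) continuum model of acetonitrile, at B3LYP-D3(BJ)/def2-SVP, in electronic energy: the two values count as about the same.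

Where does the step end, once the ring has closed? The calculation places the end of the path at a reaction energy that comes to -47.3 kcal/mol in free energy (harmonic, 1 atm) between the minima at the two ends of the path at B3LYP-D3(BJ)/def2-SVP in the gas phase. This step's reaction energy is better taken from ωB97M-V/def2-TZVP, which on the same geometries gives -54.3 kcal/mol in free energy.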